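In `c1ccc([S:3][O:7][CH2:2][C:9]#[C:5]c2cccnc2)cc1>>c1ccc([S@@:3]([C:5](c2cccnc2)=[C:9]=[CH2:2])=[O:7])cc1` the forecaster pictured a sulfur atom on the move. As drawn, from left to right, this step is a [2,3]-sigmatropic rearrangement of a propargylic sulfenate to an allenyl sulfoxide. Read from the left, S3 carries the phenyl ring and is joined to O7 by a single bond. O7 is bonded to the methylene carbon C2, C2 to the alkyne carbon C9, and C9 by a triple bond to C5, which bears the pyridine ring. Read from the right, S3 still carries the phenyl ring and O7, now drawn with a double bond as the sulfoxide oxygen, and C5 is its new neighbour. C5-S3 forms and C2-O7 breaks. The alkyne of the left side appears on the right as the allene chain through C5, C9 and C2. At the transition state the reacting atoms S3, O7, C2, C9 and C5 form a ring of five atoms.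

The forecaster reasoned that the driving force would be large. A weak sulfur-oxygen single bond should give way to a strong sulfoxide bond, and a new carbon-sulfur bond should replace a modest carbon-oxygen bond. The forecaster expected the pyridine ring on C5 to stabilise the partial charge or radical character developing at that carbon. It expected the phenyl ring to spread the extra density on sulfur, and it reasoned that both rings would lower the barrier. The forecaster concluded that so strongly downhill a step should have a transition state resembling the reactant. The carbon-oxygen bond should then be stretched only moderately, and the incoming carbon-sulfur distance should still lie well beyond a normal single bond to sulfur. From all this the forecaster inferred a value for the barrier, a distance for each of the two bonds and an early transition state.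

Now to the energies: what follows is enthalpy at PBE0-D3(BJ)/def2-TZVP on geometries from B3LYP-D3(BJ)/def2-SVP in the gas phase, with each barrier counted from the minimum at the reactant end of the path, wherever nothing else is named. One set of structures, the saddle point and the minima on both sides as optimised at B3LYP-D3(BJ)/def2-SVP, gives a barrier in enthalpy above the minimum at the reactant end of the path in the gas phase of 19.8 kcal/mol at B3LYP-D3(BJ)/def2-SVP, 29.5 kcal/mol at M06-2X/6-31G(d), 22.1 kcal/mol at PBE0-D3(BJ)/def2-SVP, 22.3 kcal/mol at ωB97M-V/def2-TZVP and 15.9 kcal/mol at PBE0-D3(BJ)/def2-TZVP. The blind forecast of 17.0 kcal/mol for the barrier in enthalpy above the minimum at the reactant end of the path at PBE0-D3(BJ)/def2-TZVP//B3LYP-D3(BJ)/def2-SVP in the gas phase proved 1.1 kcal/mol too high, which counts as a hit. The step as a whole comes to a -3.5 kcal/mol reaction energy at PBE0-D3(BJ)/def2-TZVP//B3LYP-D3(BJ)/def2-SVP in the gas phase, in enthalpy, between the minima at the two ends of the path. At this level the result falls short of the large driving force that the forecaster expected. A change of medium enters next: at B3LYP-D3(BJ)/def2-SVP, in electronic energy, the SMD (solvation model based on density) continuum model of acetonitrile in place of the gas phase moves the barrier, counted from the reactant at its lowest located minimum, by 0.5 kcal/mol: the two values count as about the same. For toluene, at B3LYP-D3(BJ)/def2-SVP, in electronic energy, the SMD (solvation model based on density) continuum model of toluene in place of the gas phase moves the barrier, counted from the reactant at its lowest located minimum, by 0.4 kcal/mol: the two values count as about the same.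

The two changing bonds come next. The breaking bond starts out with a C2-O7 distance of 1.43 Å at the reactant end of the path. The optimised saddle point has a C2-O7 distance of 2.16 Å at the transition state. The forecast of 1.95 Å for C2-O7 proved 0.21 Å too short. For the forming bond, the target is a C5-S3 distance of 1.88 Å at the product end of the path. The saddle point shows a C5-S3 distance of 2.45 Å at the transition state. The forecast of 2.40 Å for C5-S3 proved 0.05 Å too short, which counts as a hit.

How far each bond has come is read from two quantities: by bond order is meant the Wiberg bond order in the IAO basis, by charge the IAO charge, at B3LYP-D3(BJ)/def2-SVP. The saddle point carries C5-S3 with a bond order of 0.29 at the transition state and C2-O7 with a bond order of 0.30. The ring also holds C9-C2 with a bond order of 1.54, O7-S3 with a bond order of 1.20 and C5-C9 with a bond order of 2.27. Sulfur carries 0.39 e on S3 at the reactant end of the path, beside 0.74 e on S3 at the transition state. The forecaster's guess of extra density on sulfur does not hold: S3 becomes more positive. Oxygen carries -0.49 e on O7 at the reactant end of the path, beside -0.69 e on O7 at the transition state. The methylene carbon carries -0.05 e on C2 at the reactant end of the path, beside -0.20 e on C2 at the transition state. C5-S3 has covered 38% of the way to its product bond order, and C2-O7 has covered 68% of the way to its product bond order. Along the path C2-O7 changes before C5-S3. The two forming and breaking bonds have made 53% of their change in bond order on average at the transition state, with a synchronicity of 0.71 at the transition state. The path runs in one stage. The blind forecast that the transition state would be early does not hold: this is a central transition state.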